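Two drawings come first, and nothing here is taken on trust until they have been read atom by atom: `C[O:11][C@@H:3](C)[C@@:13](C)(N)[OH:9]>>C[O:11][C@@:13](C)(N)[C@@H:3](C)[OH:9]` for the first reaction, `C[c:4]1[o:8][c:6](N)[n:2][cH:1]1>>C[CH:4]=[C:1]=[N:2][C:6](N)=[O:8]` for the second reaction.

Begin with the named atoms of the first reaction. C3 is a saturated carbon in an open chain; it bears one hydrogen, one methyl group and the oxygen O11, and it is bonded to C13. O11 is the ether oxygen of a methoxy group, joined to its methyl carbon on one side and to C3 on the other. C13 is the neighbouring saturated carbon, and it bears a methyl group, an amino group and O9. O9 is the oxygen of a hydroxyl group, with its hydrogen on it.

Now the named atoms of the second reaction. Its reactant is an oxazole ring of five atoms, and walking round it gives C1, N2, C6, O8 and C4, with C4 joined back to C1. C1 is a ring carbon, and H1 is the hydrogen on it, the one hydrogen that any ring atom bears. N2 is the ring nitrogen, bonded to C1 and C6. C6 is the ring carbon between N2 and O8, and it bears an amino group outside the ring. O8 is the ring oxygen, bonded to C6 and C4. C4 is the ring carbon between O8 and C1, and it bears a methyl group outside the ring. Written with localised double bonds, the ring has one between C4 and C1 and one between N2 and C6.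

Start the check of the first reaction with a plain question: where does each oxygen end up? At the start O11 stands on C3 and O9 on C13; at the end O11 stands on C13 and O9 on C3. The two oxygens have exchanged carbons. Four bonds change to do it. C3-O11 breaks and C13-O9 breaks; C13-O11 forms and C3-O9 forms. C3 stays bonded to C13, and the methyl groups, the amino group and the hydrogen on C3 stay where they were. The reacting atoms C3, C13, O9 and O11 form a ring of four atoms at the transition state. What is there at the end that was absent at the start? Group by group, nothing: a methoxy group, a hydroxyl group, an amino group and two methyl groups on the chain stand on both sides of the arrow. What is new is the company. C13 began with nitrogen and the hydroxyl oxygen and ends with nitrogen and the methoxy oxygen, and C3 began with the methoxy oxygen and ends with the hydroxyl oxygen. C3 and C13 each bear four different groups on both sides, and both are drawn with a defined configuration.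

The second reaction needs the same audit. The ring is gone at the end: C4-O8 breaks, and the atoms open into a chain. H1 changes carbon: C1-H1 breaks and C4-H1 forms, which puts H1 on the neighbouring carbon. That makes two bonds that break and one that forms. Three further bonds change their order, and the drawing of the product shows each one. C1-N2 rises to a double bond. N2-C6 drops to a single bond. C6-O8 rises to a double bond. Read the product from one end: a methyl group on C4, which now bears the former H1 too; C4 doubly bonded to C1; C1, with no hydrogen left, doubly bonded to N2; N2 singly bonded to C6; C6 bearing the amino group and doubly bonded to O8. What was absent at the start is plain: a carbonyl group at C6, and a row of three atoms, C4, C1 and N2, linked by two double bonds in succession. The six named atoms form a ring of six atoms at the transition state.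

Now lay the two drawings side by side. Each reaction turns one molecule into an isomer of itself: no atom enters and none departs. Each breaks two bonds, each involves an oxygen atom, and each leaves its amino group and its methyl groups intact. The reactant of the first reaction has eight heavy atoms, that of the second reaction seven. Beyond that the drawings part. The first reaction starts from an open chain of saturated carbons and ends with an open chain; the second reaction starts from a ring and ends with an open chain. The first reaction forms two bonds, the second reaction one. Three bonds change their order in the second reaction, and nothing of the kind is drawn in the first reaction. Read against each other, one or more of the bonds that form or break in the second reaction end at a hydrogen atom, in the first reaction none does; both start from one molecule and end as one; the two are paired because their electronic barriers lie within 5.0 kcal/mol, their heavy atoms within three, they share no molecule and are not of one class.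

The level is ωB97M-V/def2-TZVP on geometries from B3LYP-D3(BJ)/def2-SVP in the gas phase throughout; each barrier is counted from the minimum at the reactant end of the path. Temperature 298.15 K; zero-point and thermal terms from a frequency calculation at B3LYP-D3(BJ)/def2-SVP.

For the first reaction, in kcal/mol: 74.7 in electronic energy, 70.7 with zero-point energy, 71.5 as an enthalpy, 69.8 as a free energy (harmonic, 1 atm), 69.9 as a free energy (low modes after Grimme, 1 M). For the second reaction, in kcal/mol: 72.3 in electronic energy, 67.3 with zero-point energy, 68.1 as an enthalpy, 66.0 as a free energy (harmonic, 1 atm), 66.2 as a free energy (low modes after Grimme, 1 M).

Look once more at the left of each arrow: an open chain in the first reaction, a ring in the second reaction. A move of the standard state from 1 atm to 1 M changes neither free-energy barrier: one species goes in and one saddle point comes out in each reaction. The low modes' treatment after Grimme moves the first reaction's barrier by +0.1 and the second's by +0.2 kcal/mol in the last step, apart from the standard state.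

In electronic energy the first reaction's barrier is the higher by 2.4 kcal/mol, in free energy (low modes after Grimme, 1 M) by 3.7 kcal/mol: the gap has grown by 1.3 kcal/mol. Zero-point energy gives +1.0, the step to enthalpy 0.0, the step to free energy +0.4 and the last step -0.1 kcal/mol to the first reaction's barrier less the second's: in sum +1.3 kcal/mol, from +2.4 kcal/mol in electronic energy to +3.7 kcal/mol in free energy (low modes after Grimme, 1 M); a plus raises the first reaction's barrier against the second's. Of the four steps zero-point energy moves the gap most; among pairs of this kind (a hydrogen at the changing bonds in one reaction alone; both from one molecule to one) drawn as this one is, computed alike, in which one step leads at all, it is that step in 74 of every 100. Adding zero-point energy moves the second reaction's barrier by -5.0 and the first reaction's by -4.0 kcal/mol: the second reaction's step is the lower by 1.0 kcal/mol.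

C1-H1 stands on the ring of the drawn reactant, at the carbon between C4 and N2. Going through the drawn bonds to hydrogen one by one, the first reaction has thirteen modes above 2,500 cm-1 in the reactant and thirteen at the saddle point; the second has six and five; in both the first count equals the number of bonds to hydrogen atoms; the second reaction has one such mode fewer at its saddle point and one bond to hydrogen that breaks, C1-H1; the first reaction has none fewer and none that breaks. Taking the stretches of the drawn bonds to hydrogen apart from everything else, of the two zero-point steps the modes above 2,500 cm-1 give 0.0 in the first reaction and -4.6 kcal/mol in the second, 4.6 kcal/mol apart, the lower in the second reaction; all other modes together give -4.0 in the first and -0.4 kcal/mol in the second. For the oxygen exchange and the ring opening, as in 79 of 100 pairs of this kind, the reaction with a hydrogen among the atoms whose bonds form or break has the lower zero-point step; this share is counted over all pairs of the kind, and asks only which zero-point step is the lower. The modes above 2,500 cm-1 are the stretches of the bonds to hydrogen; in the second reaction the hydrogen whose bond breaks has no such stretch at the saddle point, and that stretch's zero-point energy comes off the barrier; of the 4.6 kcal/mol that the modes above 2,500 cm-1 put between the two zero-point steps, all other modes together take back 3.6 kcal/mol.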